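How far does the barrier of the step `COC[N:4]=[N+:6]=[N-:9].N#CC[CH:8]=[CH2:2]>>COC[N:4]1[N:6]=[N:9][C@H:8](CC#N)[CH2:2]1` differ from one level of theory to another, with the structures held as optimised at one level?

Two bonds have to be made, N4-C2 and N9-C8, and no bond is drawn as broken outright. C2-C8 drops to a single bond, and N4-N6 drops to a single bond. N4 carries the methoxymethyl group and is one end of the azide chain; N9, with its negative formal charge, is the other end, and N6, with its positive formal charge, stands between them. C8 carries the cyanomethyl group, and C2 is the methylene end of the alkene. So each end of the chain meets one end of the alkene, and the drawn product holds a ring of five atoms, N4, N6, N9, C8 and C2, with the formal charges gone. The step drawn here, read from left to right, is a 1,3-dipolar cycloaddition of an azide to an alkene. At the saddle point the reacting atoms form a ring of five atoms.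

The saddle point and the minima on both sides were optimised at B3LYP-D3(BJ)/def2-SVP. Every other level here is a single point on those geometries. How high is the barrier at the level of the geometries? How far does it differ at each of the other levels, and what becomes of the reaction energy? What follows is electronic energy at B3LYP-D3(BJ)/def2-SVP in the gas phase, with each barrier counted from the separated molecules, wherever nothing else is named.

Take the shifts in turn. In the calculation, set against B3LYP-D3(BJ)/def2-SVP, B3LYP-D3(BJ)/def2-TZVP//B3LYP-D3(BJ)/def2-SVP raises the barrier, counted from the separated molecules, by 4.9 kcal/mol; both barriers are in electronic energy in the gas phase. For this saddle point, set against B3LYP-D3(BJ)/def2-SVP, PBE0-D3(BJ)/def2-SVP//B3LYP-D3(BJ)/def2-SVP moves the barrier, counted from the separated molecules, by 0.3 kcal/mol: the two values count as about the same; both barriers are in electronic energy in the gas phase. Here, set against B3LYP-D3(BJ)/def2-SVP, ωB97X-D/def2-TZVP//B3LYP-D3(BJ)/def2-SVP raises the barrier, counted from the separated molecules, by 8.9 kcal/mol; both barriers are in electronic energy in the gas phase.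

Now the barriers themselves, in the same order of levels. The series opens with a barrier of 11.2 kcal/mol at B3LYP-D3(BJ)/def2-SVP in the gas phase, in electronic energy, above the separated molecules. Beside it stands a barrier of 16.1 kcal/mol at B3LYP-D3(BJ)/def2-TZVP//B3LYP-D3(BJ)/def2-SVP in the gas phase, in electronic energy, above the separated molecules. Then comes a barrier of 10.9 kcal/mol at PBE0-D3(BJ)/def2-SVP//B3LYP-D3(BJ)/def2-SVP in the gas phase, in electronic energy, above the separated molecules. The series closes with a barrier of 20.1 kcal/mol at ωB97X-D/def2-TZVP//B3LYP-D3(BJ)/def2-SVP in the gas phase, in electronic energy, above the separated molecules.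

What remains is the step as a whole, from the two separate molecules to the ring. The calculation assigns it a reaction energy of -29.5 kcal/mol at B3LYP-D3(BJ)/def2-SVP in the gas phase, in electronic energy, between the separate, relaxed molecules of the two sides. Next stands a reaction energy of -23.0 kcal/mol at B3LYP-D3(BJ)/def2-TZVP//B3LYP-D3(BJ)/def2-SVP in the gas phase, in electronic energy, between the separate, relaxed molecules of the two sides. Then comes a reaction energy of -37.2 kcal/mol at PBE0-D3(BJ)/def2-SVP//B3LYP-D3(BJ)/def2-SVP in the gas phase, in electronic energy, between the separate, relaxed molecules of the two sides. The fourth value is a reaction energy of -29.8 kcal/mol at ωB97X-D/def2-TZVP//B3LYP-D3(BJ)/def2-SVP in the gas phase, in electronic energy, between the separate, relaxed molecules of the two sides.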